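`ON=C1[CH2:8][NH:4][CH2:7]1`

Start, as always, with the bonds. C7-H7 breaks, C8-H8 breaks, and H8-H7 forms. You can read all of that off the labelled reaction, `ON=C1[CH2:8][NH:4][CH2:7]1>>[H][H].O[N-]C1=[CH:8][NH:4][CH+:7]1`.

Look at the starting molecule, `ON=C1[CH2:8][NH:4][CH2:7]1`. It is a four-membered ring: one carbon carries the oxime group, and on either side of that carbon stands a methylene carbon. These are C7 and C8, and both are bonded to the ring nitrogen N4. Where do the two hydrogens come from? One from each methylene carbon, H7 from C7 and H8 from C8. They leave as a pair, `[H][H]`, and the ring stays closed.

What remains of the ring? It is drawn as `O[N-]C1=[CH:8][NH:4][CH+:7]1`. You see a formal positive charge on C7, a formal negative charge on the oxime nitrogen, and a double bond from C8 to the carbon that used to carry the oxime double bond. The drawing is charge-separated, and it comes with a second molecule beside it.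

Now the questions that the structures leave open. How high is the saddle point between these two ends? And how far does the answer depend on the level at which you ask it? The saddle point and the minima on both sides of it were optimised at B3LYP-D3(BJ)/def2-SVP, and every other level enters as a single point on those structures.

Before any energy, fix the convention: energies are given in electronic energy at B3LYP-D3(BJ)/def2-SVP in the gas phase, unless something else is named, and a barrier is counted from the minimum at the reactant end of the path.

Take the barrier and go through the levels one after another: the barrier in electronic energy above the minimum at the reactant end of the path in the gas phase, always with the saddle point and the minima on both sides as optimised at B3LYP-D3(BJ)/def2-SVP, comes to 81.5 kcal/mol at B3LYP-D3(BJ)/def2-SVP, 82.7 kcal/mol at B3LYP/def2-SVP, 89.1 kcal/mol at M06-2X/def2-TZVP and 88.4 kcal/mol at ωB97M-V/def2-TZVP.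

What about the two ends of the path? At the geometry's own level the calculation finds a reaction energy of 71.7 kcal/mol in electronic energy between the minima at the two ends of the path at B3LYP-D3(BJ)/def2-SVP in the gas phase. Next in the list comes a reaction energy of 71.6 kcal/mol in electronic energy between the minima at the two ends of the path at B3LYP/def2-SVP//B3LYP-D3(BJ)/def2-SVP in the gas phase. With the third level you get a reaction energy of 77.4 kcal/mol in electronic energy between the minima at the two ends of the path at M06-2X/def2-TZVP//B3LYP-D3(BJ)/def2-SVP in the gas phase. The fourth level yields a reaction energy of 79.0 kcal/mol in electronic energy between the minima at the two ends of the path at ωB97M-V/def2-TZVP//B3LYP-D3(BJ)/def2-SVP in the gas phase.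

Now go back to the barrier and read each level against the one that supplied the structures, in the same order. Here is the comparison for the second level: set against B3LYP-D3(BJ)/def2-SVP, B3LYP/def2-SVP//B3LYP-D3(BJ)/def2-SVP raises the barrier, counted from the minimum at the reactant end of the path, by 1.2 kcal/mol, both in electronic energy in the gas phase. For the third level, set against B3LYP-D3(BJ)/def2-SVP, M06-2X/def2-TZVP//B3LYP-D3(BJ)/def2-SVP raises the barrier, counted from the minimum at the reactant end of the path, by 7.6 kcal/mol, both in electronic energy in the gas phase. And for the fourth, set against B3LYP-D3(BJ)/def2-SVP, ωB97M-V/def2-TZVP//B3LYP-D3(BJ)/def2-SVP raises the barrier, counted from the minimum at the reactant end of the path, by 7.0 kcal/mol, both in electronic energy in the gas phase.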